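Start with nothing but the drawing: `C[S@@:5]([CH2:4][C:6](Cl)=[CH2:8])=[N:1]C(=O)c1c(F)c(F)c(F)c(F)c1F>>C[S:5][N:1](C(=O)c1c(F)c(F)c(F)c(F)c1F)[CH2:8][C:6](Cl)=[CH2:4]`. On the left, S5 carries a methyl group, the methylene carbon C4 and a double bond to N1. C4 is bonded to C6, which bears chlorine and a double bond to the terminal methylene carbon C8. N1 carries a carbonyl group joined to a benzene ring with five fluorine atoms. On the right, the methyl group stays on S5, N1 keeps its carbonyl group, and C8 stands on N1. As drawn, from left to right, this step is a [2,3] rearrangement of an allyl sulfilimine to an N-allyl sulfenamide.

Set the two sides against each other: C8-N1 forms and C4-S5 breaks, C6-C4 rises to a double bond, and C8-C6 and S5-N1 each drop to a single bond. That much is bookkeeping, and the energies are still open. What has to be known? How high is the saddle point between these two structures, and how much does that number depend on the level used?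

The saddle point and the minima on both sides were optimised at B3LYP-D3(BJ)/def2-SVP in gas phase; every other level here is a single point on those geometries. For the numbers, energies are given in electronic energy at B3LYP-D3(BJ)/def2-SVP in the gas phase and a barrier is counted from the reactant at its lowest located minimum, unless something else is named.

Reaching the saddle point takes a barrier of 15.4 kcal/mol at B3LYP-D3(BJ)/def2-SVP in the gas phase, in electronic energy, above the reactant at its lowest located minimum. Is that number tied to its basis set? A single point with a different basis set returns a barrier of 16.2 kcal/mol at B3LYP-D3(BJ)/6-31G(d)//B3LYP-D3(BJ)/def2-SVP in the gas phase, in electronic energy, above the reactant at its lowest located minimum. A further basis set brings a barrier of 18.8 kcal/mol at B3LYP-D3(BJ)/def2-TZVP//B3LYP-D3(BJ)/def2-SVP in the gas phase, in electronic energy, above the reactant at its lowest located minimum. What of other functionals on these geometries? One single point gives a barrier of 21.6 kcal/mol at M06-2X/6-311+G(d,p)//B3LYP-D3(BJ)/def2-SVP in the gas phase, in electronic energy, above the reactant at its lowest located minimum. Another stands at a barrier of 21.9 kcal/mol at ωB97X-D/6-311+G(d,p)//B3LYP-D3(BJ)/def2-SVP in the gas phase, in electronic energy, above the reactant at its lowest located minimum. The last one comes to a barrier of 24.4 kcal/mol at ωB97X-D/def2-TZVP//B3LYP-D3(BJ)/def2-SVP in the gas phase, in electronic energy, above the reactant at its lowest located minimum.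

And the far end of the path, what does it lie at? The geometry's own level gives a -26.8 kcal/mol reaction energy at B3LYP-D3(BJ)/def2-SVP in the gas phase, in electronic energy, between the reactant and the product, each at its lowest located minimum. The single points on the same minima follow in the same order, beginning with a -24.3 kcal/mol reaction energy at B3LYP-D3(BJ)/6-31G(d)//B3LYP-D3(BJ)/def2-SVP in the gas phase, in electronic energy, between the reactant and the product, each at its lowest located minimum. Next comes a -17.9 kcal/mol reaction energy at B3LYP-D3(BJ)/def2-TZVP//B3LYP-D3(BJ)/def2-SVP in the gas phase, in electronic energy, between the reactant and the product, each at its lowest located minimum. Then the calculation has a -23.9 kcal/mol reaction energy at M06-2X/6-311+G(d,p)//B3LYP-D3(BJ)/def2-SVP in the gas phase, in electronic energy, between the reactant and the product, each at its lowest located minimum. After it stands a -24.2 kcal/mol reaction energy at ωB97X-D/6-311+G(d,p)//B3LYP-D3(BJ)/def2-SVP in the gas phase, in electronic energy, between the reactant and the product, each at its lowest located minimum. The last entry is a -19.7 kcal/mol reaction energy at ωB97X-D/def2-TZVP//B3LYP-D3(BJ)/def2-SVP in the gas phase, in electronic energy, between the reactant and the product, each at its lowest located minimum.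

One question remains for the barrier: how far does each single point stand from the geometry's own level? Take them one at a time. In electronic energy in the gas phase, the change from B3LYP-D3(BJ)/def2-SVP to B3LYP-D3(BJ)/6-31G(d)//B3LYP-D3(BJ)/def2-SVP moves the barrier, counted from the reactant at its lowest located minimum, by 0.8 kcal/mol: the two values count as about the same. Then the next basis set: in electronic energy in the gas phase, the change from B3LYP-D3(BJ)/def2-SVP to B3LYP-D3(BJ)/def2-TZVP//B3LYP-D3(BJ)/def2-SVP raises the barrier, counted from the reactant at its lowest located minimum, by 3.4 kcal/mol. Now the other functionals, level by level. In electronic energy in the gas phase, the change from B3LYP-D3(BJ)/def2-SVP to M06-2X/6-311+G(d,p)//B3LYP-D3(BJ)/def2-SVP raises the barrier, counted from the reactant at its lowest located minimum, by 6.2 kcal/mol. In electronic energy in the gas phase, the change from B3LYP-D3(BJ)/def2-SVP to ωB97X-D/6-311+G(d,p)//B3LYP-D3(BJ)/def2-SVP raises the barrier, counted from the reactant at its lowest located minimum, by 6.5 kcal/mol. In electronic energy in the gas phase, the change from B3LYP-D3(BJ)/def2-SVP to ωB97X-D/def2-TZVP//B3LYP-D3(BJ)/def2-SVP raises the barrier, counted from the reactant at its lowest located minimum, by 9.0 kcal/mol.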